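How far does the barrier of this step differ from one level of theory to another?

Let us go slowly and start with what is drawn: `CCC[CH2:9][OH:8].FC(F)[C:5](C1CC1)=[O:2]>>CCC[CH:9]=[O:8].FC(F)[C@H:5](C1CC1)[OH:2]`. On the left, C9 carries a propyl chain, the hydroxyl oxygen O8 with its H8, and the hydrogen H9. In the partner, C5 carries a cyclopropyl group and a difluoromethyl group, and it is double-bonded to O2. Now compare the right-hand side. The former H9 stands on C5 and the former H8 stands on O2, so two bonds form, H9-C5 and H8-O2, and two bonds break, H9-C9 and O8-H8. C9-O8 rises to a double bond. C5-O2 drops to a single bond. As drawn, from left to right, this step is an uncatalysed transfer of two hydrogens from an alcohol to a carbonyl group.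

The saddle point and the minima on both sides were optimised at B3LYP-D3(BJ)/def2-SVP. The other two levels are single points on those geometries. That leaves two open questions. Which way does each of those levels shift the barrier, and by how much? And how high is the barrier at each level? To begin with the convention, unless something else is named, an energy here is an electronic energy at B3LYP-D3(BJ)/def2-SVP in the gas phase and a barrier is counted from the separated molecules.

Take the shifts before the barriers. First comes a change of basis set: with B3LYP-D3(BJ)/def2-SVP as the reference, B3LYP-D3(BJ)/6-31G(d)//B3LYP-D3(BJ)/def2-SVP gives a barrier, counted from the separated molecules, that is 3.5 kcal/mol higher, in electronic energy in the gas phase. Next comes a change of both functional and basis set: with B3LYP-D3(BJ)/def2-SVP as the reference, ωB97X-D/def2-TZVP//B3LYP-D3(BJ)/def2-SVP gives a barrier, counted from the separated molecules, that is 7.8 kcal/mol higher, in electronic energy in the gas phase.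

Now the barriers themselves. With the saddle point and the minima on both sides kept as optimised at B3LYP-D3(BJ)/def2-SVP, the barrier in electronic energy above the separated molecules in the gas phase comes to 17.9 kcal/mol at B3LYP-D3(BJ)/def2-SVP, 21.4 kcal/mol at B3LYP-D3(BJ)/6-31G(d) and 25.7 kcal/mol at ωB97X-D/def2-TZVP.

One question remains, and it concerns the two ends of the step: what separates the alcohol and ketone on the left from the aldehyde and alcohol on the right? The geometry's own level yields a reaction energy of -0.2 kcal/mol at B3LYP-D3(BJ)/def2-SVP in the gas phase, in electronic energy, between the separate, relaxed molecules of the two sides. Beside it stands a reaction energy of 0.7 kcal/mol at B3LYP-D3(BJ)/6-31G(d)//B3LYP-D3(BJ)/def2-SVP in the gas phase, in electronic energy, between the separate, relaxed molecules of the two sides. The third entry is a reaction energy of -0.1 kcal/mol at ωB97X-D/def2-TZVP//B3LYP-D3(BJ)/def2-SVP in the gas phase, in electronic energy, between the separate, relaxed molecules of the two sides.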